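`O=[C:5]1[C@H:1]2[CH:10]=[C:3](F)[C@@H:4]([O:2]1)[C:6](c1cccs1)=[CH:8]2>>O=[C:5]=[O:2].F[c:3]1[cH:10][cH:1][cH:8][c:6](-c2cccs2)[cH:4]1`

`O=[C:5]1[C@H:1]2[CH:10]=[C:3](F)[C@@H:4]([O:2]1)[CH:6]=[CH:8]2>>O=[C:5]=[O:2].F[c:3]1[cH:10][cH:1][cH:8][cH:6][cH:4]1`

Taken from left to right as drawn, each of the two reactions is a retro-Diels-Alder loss of carbon dioxide from the bicyclic adduct of a 2-pyrone and an alkyne.

The hydrogen member and the 2-thienyl member share one skeleton. On the left-hand side of each stands a single bicyclic molecule: a six-membered carbon ring of C1, C10, C3, C4, C6 and C8, with two carbon-carbon double bonds and a fluorine on C3, bridged across C1 and C4 by a lactone unit of the carbonyl carbon C5 and the ring oxygen O2. On the right-hand side of each stand two molecules: carbon dioxide, which holds C5 and O2, and a benzene ring built on the six ring carbons. Two bonds break, C1-C5 and C4-O2, and no bond forms between atoms that are unbonded on the left-hand side. O2-C5 rises to a double bond. In the ring, C1-C10, C1-C8, C3-C4 and C4-C6 gain double-bond character, and C10-C3 and C8-C6, drawn double on the left-hand side, become bonds of the benzene ring. The one changed group stands on C6: a hydrogen atom in the hydrogen member, a 2-thienyl ring joined through one of its carbon atoms in the 2-thienyl member. On the left-hand side C6 is an end of neither breaking bond, and it is bonded directly to C4, which is. On the right-hand side the group stands on the benzene ring at C6, with C4 between C6 and the fluorine-bearing C3.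

A reaction energy is, for both members, the difference between the separate, relaxed molecules of the two sides, left-hand side subtracted from right-hand side; a difference of 1.0 kcal/mol or less is too close to call; above that, the lower reaction energy is the more negative or less positive one; reactants and products keep the structures optimised at B3LYP-D3(BJ)/def2-SVP, at whichever level their energy is computed; only the level changes; the reaction energies stay electronic and in the gas phase.

For the reaction energy at M06-2X/def2-TZVP the calculation returns -48.9 kcal/mol for the 2-thienyl member and -50.8 kcal/mol for the hydrogen member, so that the hydrogen member lies 1.9 kcal/mol lower.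

The reaction energies at ωB97M-V/def2-TZVP are -46.5 kcal/mol (the 2-thienyl member) and -48.6 kcal/mol (the hydrogen member), so that the hydrogen member lies 2.1 kcal/mol lower.

Run the hydrogen member's reaction forwards and the 2-thienyl member's backwards, on paper: the energy of that exchange is the hydrogen member's reaction energy less the 2-thienyl member's.

From M06-2X/def2-TZVP to ωB97M-V/def2-TZVP, +2.4 kcal/mol is the shift of the 2-thienyl member's reaction energy and +2.2 kcal/mol that of the hydrogen member's; the difference between the two changes by 0.2 kcal/mol, from -1.9 kcal/mol to -2.1 kcal/mol.

For this class the count runs over 329 pairs, which draw on 247 reactions: 0.2 kcal/mol is the median size of a difference's change, 2.7 kcal/mol that of a reaction energy's shift; in eight pairs out of ten the change is 0.3 kcal/mol or less; of 245 pairs with a lower member at M06-2X/def2-TZVP, that member is still the lower at ωB97M-V/def2-TZVP in 231, the other one in none, and the call is too close in 14; this pair was itself counted for the class.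

On a further pair from this class, take the difference as it stands at M06-2X/def2-TZVP and use that value at ωB97M-V/def2-TZVP: eight pairs out of ten stay within 0.3 kcal/mol; of the 245 ranked pairs the ranking survives in 231; one reaction energy alone shifts by 2.7 kcal/mol in the median, at least double the 0.2 kcal/mol of a difference; the 0.3 kcal/mol reflects how the differences scatter, not how accurate either level is.

The rule, applied to this pair, misses by 0.2 kcal/mol, within the 0.3 kcal/mol allowed; the ranking is the same both times: the hydrogen member lies lower at M06-2X/def2-TZVP and at ωB97M-V/def2-TZVP.

How often such an estimate holds was counted on some computed cases of the class; for further cases it may hold less often.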